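Let us look at what sits where on the board. We have `C/[C:6](c1ccc(Br)cc1)=[S+:4]\[O-:5]` and `C[C:2]#[C:8]Br`. In the sulfur compound, C6 carries a methyl group and a bromophenyl ring and is doubly bonded to S4. S4 bears the formal plus charge, and O5 on S4 bears the formal minus charge. In the alkyne, the triple bond joins C2, which carries a methyl group, to C8, which carries the bromine. That gives us a row of three atoms with two open ends, and an alkyne with two different ends, so the pairs can meet in two ways.

One way is drawn as `C/[C:6](c1ccc(Br)cc1)=[S+:4]\[O-:5].C[C:2]#[C:8]Br>>C[C@:6]1(c2ccc(Br)cc2)[S:4][O:5][C:8](Br)=[C:2]1C`: C6-C2 forms and O5-C8 forms, and the carbon with the bromine ends up bonded to oxygen. We call this the bromo-bearing carbon at oxygen path. The other way is `C/[C:6](c1ccc(Br)cc1)=[S+:4]\[O-:5].C[C:2]#[C:8]Br>>C[C@@:6]1(c2ccc(Br)cc2)[S:4][O:5][C:2](C)=[C:8]1Br`: C6-C8 forms and O5-C2 forms, and the carbon with the bromine ends up bonded to C6. We call this the bromo-bearing carbon at carbon path. In both drawings a five-membered ring closes, C6-S4 drops to a single bond and C2-C8 drops to a double bond.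

What would one expect from the structures alone? The forecaster reasoned that C6 would be the soft end of the three-atom unit, with the larger share of the occupied frontier orbital. It reasoned that C8 would be the electrophilic end of the alkyne, with the bromine pulling density out of C8 and the methyl group pushing density into C2, but this is probably mistaken: the methyl group pushes π density towards C8, and C2 is the likelier electrophilic end. The forecaster argued from its premises that C6 should bond to C8 and O5 to C2 for the best orbital match. The forecaster expected that the bromo-bearing carbon at carbon path would have the lower barrier, and it guessed a size for the gap as well.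

Unless something else is named, an energy here is an electronic energy at ωB97M-V/def2-TZVP on geometries from B3LYP-D3(BJ)/def2-SVP in the gas phase, and a barrier is counted from the separated molecules. The blind forecast that the bromo-bearing carbon at carbon path would have the lower barrier holds: the barrier in electronic energy above the separated molecules at ωB97M-V/def2-TZVP//B3LYP-D3(BJ)/def2-SVP in the gas phase on the bromo-bearing carbon at oxygen path, 23.4 kcal/mol, is higher than that on the bromo-bearing carbon at carbon path, 19.9 kcal/mol. Now the margin between the paths: the blind forecast of 3.0 kcal/mol for the gap by which the bromo-bearing carbon at carbon path would lie below the other, both barriers taken in electronic energy above the separated molecules at ωB97M-V/def2-TZVP//B3LYP-D3(BJ)/def2-SVP in the gas phase, came out 0.5 kcal/mol too small, which counts as a hit.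

Next we walk up to each saddle point and ask how far the new bonds have come. The bond orders are of Wiberg's kind, in the IAO basis, at B3LYP-D3(BJ)/def2-SVP. We start with the bromo-bearing carbon at oxygen path, where the reacting atoms form a ring of five at the transition state, which shows 2.33 Å for C6-C2 and 2.10 Å for O5-C8 at the transition state of the bromo-bearing carbon at oxygen path. Turning from distance to bonding, C6-C2 stands at 29% of its change in bond order, and O5-C8 stands at 28% of its change in bond order.

On the bromo-bearing carbon at carbon path the reacting atoms again form a ring of five, and the saddle point has 2.29 Å for C6-C8 and 2.16 Å for O5-C2 at the transition state of the bromo-bearing carbon at carbon path. For these two bonds, C6-C8 stands at 29% of its change in bond order, and O5-C2 stands at 26% of its change in bond order. How far along the path do these structures stand? The transition state is early in both paths.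

Now we set the two paths side by side. The bromo-bearing carbon at carbon path is favoured over the bromo-bearing carbon at oxygen path, of the paths computed, and the barrier in electronic energy above the separated molecules at ωB97M-V/def2-TZVP//B3LYP-D3(BJ)/def2-SVP in the gas phase of the bromo-bearing carbon at oxygen path lies 3.5 kcal/mol above that of the bromo-bearing carbon at carbon path. The method behind the geometries has its own pair of numbers, and there the barrier in electronic energy above the separated molecules at B3LYP-D3(BJ)/def2-SVP in the gas phase on the bromo-bearing carbon at carbon path, 10.5 kcal/mol, is lower than that on the bromo-bearing carbon at oxygen path, 13.9 kcal/mol. Last we turn to the two products themselves, where the reaction energy in electronic energy between the separate, relaxed molecules of the two sides at ωB97M-V/def2-TZVP//B3LYP-D3(BJ)/def2-SVP in the gas phase on the bromo-bearing carbon at carbon path, -54.3 kcal/mol, is lower than that on the bromo-bearing carbon at oxygen path, -50.8 kcal/mol.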